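In `C/[CH:3]=[CH:2]/[CH:6]=[CH2:5].CC/[CH:7]=[N:9]/C>>CC[C@@H:7]1[C@H:3](C)[CH:2]=[CH:6][CH2:5][N:9]1C`, C3 of the diene `[CH2:5]=[CH:6]/[CH:2]=[CH:3]/C` carries a methyl group and the other end, C5, is a bare methylene. The imine `CC/[CH:7]=[N:9]/C` carries an ethyl group on C7 and a methyl group on N9. Two bonds form, C3-C7 and C5-N9. C2-C6 rises to a double bond, while C3-C2, C6-C5 and C7-N9 each drop to a single bond. The product `CC[C@@H:7]1[C@H:3](C)[CH:2]=[CH:6][CH2:5][N:9]1C` holds a six-membered ring of C7, C3, C2, C6, C5 and N9. As drawn, from left to right, this step is a hetero-Diels-Alder reaction of a diene with a heterodienophile.

The forecaster reasoned that the imine had no electron-withdrawing group to lower its empty orbital, and that the diene was only weakly electron-rich from its methyl group. The forecaster pictured a poorly matched pairing with a barrier noticeably higher than for an activated dienophile. The forecaster argued that the forming C3-C7 bond would join two alkyl-bearing centres, and that this should push the barrier up further. Trading two pi bonds for two sigma bonds should be strongly downhill. The forecaster expected a smaller gain than in an all-carbon cycloaddition, because it thought the carbon-nitrogen pi bond relatively strong and the new carbon-nitrogen single bond weaker than a carbon-carbon one.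

For the numbers, unless something else is named, an energy here is an electronic energy at ωB97M-V/def2-TZVP on geometries from B3LYP-D3(BJ)/def2-SVP in the gas phase and a barrier is counted from the separated molecules. The calculation puts the climb to the saddle point at a barrier of 28.2 kcal/mol above the separated molecules, in electronic energy at ωB97M-V/def2-TZVP//B3LYP-D3(BJ)/def2-SVP in the gas phase. The blind forecast of 30.0 kcal/mol for the barrier in electronic energy above the separated molecules at ωB97M-V/def2-TZVP//B3LYP-D3(BJ)/def2-SVP in the gas phase came out 1.8 kcal/mol too high, which counts as a hit.

The same saddle point can be quoted in other kinds of energy. Zero-point motion brings a barrier of 30.4 kcal/mol above the separated molecules, in electronic energy with zero-point energy at ωB97M-V/def2-TZVP//B3LYP-D3(BJ)/def2-SVP in the gas phase. The enthalpy of activation is the heat taken up at constant pressure in passing from the reactants to the transition state, with vibrational and thermal terms included. Its value here is a barrier of 29.3 kcal/mol above the separated molecules, in enthalpy at ωB97M-V/def2-TZVP//B3LYP-D3(BJ)/def2-SVP in the gas phase. The step to free energy brings a barrier of 44.0 kcal/mol above the separated molecules, in free energy (harmonic, 1 atm) at ωB97M-V/def2-TZVP//B3LYP-D3(BJ)/def2-SVP in the gas phase. A different treatment of the low modes gives a barrier of 44.2 kcal/mol above the separated molecules, in free energy (low modes after Grimme, 1 atm) at ωB97M-V/def2-TZVP//B3LYP-D3(BJ)/def2-SVP in the gas phase. A change of standard state gives a barrier of 42.1 kcal/mol above the separated molecules, in free energy (harmonic, 1 M) at ωB97M-V/def2-TZVP//B3LYP-D3(BJ)/def2-SVP in the gas phase. Its low-mode counterpart is a barrier of 42.3 kcal/mol above the separated molecules, in free energy (low modes after Grimme, 1 M) at ωB97M-V/def2-TZVP//B3LYP-D3(BJ)/def2-SVP in the gas phase.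

The count can also start from the complex that the two partners form. From that zero the calculation has a barrier of 29.1 kcal/mol above the complex of the two partners, in electronic energy at ωB97M-V/def2-TZVP//B3LYP-D3(BJ)/def2-SVP in the gas phase. Beside it stands a barrier of 33.3 kcal/mol above the complex of the two partners, in free energy (low modes after Grimme, 1 atm) at ωB97M-V/def2-TZVP//B3LYP-D3(BJ)/def2-SVP in the gas phase.

The step ends in the ring. Its path closes with a -28.2 kcal/mol reaction energy between the minima at the two ends of the path, in electronic energy at ωB97M-V/def2-TZVP//B3LYP-D3(BJ)/def2-SVP in the gas phase. The geometry method alone gives a -26.4 kcal/mol reaction energy between the minima at the two ends of the path, in electronic energy at B3LYP-D3(BJ)/def2-SVP in the gas phase. The step also has a -29.8 kcal/mol reaction energy between the separate, relaxed molecules of the two sides, in electronic energy at ωB97M-V/def2-TZVP//B3LYP-D3(BJ)/def2-SVP in the gas phase. The blind forecast of -26.0 kcal/mol for the reaction energy in electronic energy between the separate, relaxed molecules of the two sides at ωB97M-V/def2-TZVP//B3LYP-D3(BJ)/def2-SVP in the gas phase came out 3.8 kcal/mol too high.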